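`C[N+:1](C)([CH2:4][CH3:8])[CH-:6][c:3]1ccccn1`

The ammonium nitrogen N1 carries two methyl groups, an ethyl group built from C4 and C8, and the negatively charged carbon C6, which bears one hydrogen and a pyridine ring attached through C3: `C[N+:1](C)([CH2:4][CH3:8])[CH-:6][c:3]1ccccn1>>[CH2:8]=[CH2:4].C[N:1](C)[CH2:6][c:3]1ccccn1`. As drawn, from left to right, this step is an alpha',beta elimination of a free ammonium ylide over five centres, the ylide carbon taking the beta hydrogen, giving an alkene and a tertiary amine. The reactant `[CH3:8][CH2:4][N+:1](C)(C)[CH-:6][c:3]1ccccn1` has a formal positive charge on N1 and a formal negative charge on the directly bonded C6. In the ethyl group, C4 is the methylene carbon bonded to N1, and C8 is the methyl carbon holding H8. C3 is the ring carbon next to the nitrogen of the six-membered pyridine ring. Two bonds break, H8-C8 and C4-N1, and one forms, H8-C6. H8 passes from C8 to C6. C8-C4 rises to a double bond, and these two carbons make up the ethene product, `C=C`. The other product, `C[N:1](C)[CH2:6][c:3]1ccccn1`, has no formal charges; its N1 bears the two methyl groups and C6, now a methylene carbon joined to C3. Every barrier here is an electronic energy at B3LYP-D3(BJ)/def2-SVP; as its zero a barrier has the reactant at its lowest located minimum; the geometries are those optimised in the gas phase, and a solvent model enters by single-point energies on them. For this step the calculation gives a barrier of 17.4 kcal/mol in the gas phase and of 22.6 kcal/mol in a conductor-like polarizable continuum model of acetonitrile: the change of medium shifts the barrier by +5.2 kcal/mol. With 35 steps of this class counted, the shift of the barrier has +6.3 kcal/mol as its median and +4.5 kcal/mol to +7.9 kcal/mol as the span of eight in ten; this step belongs to those counted and lies within that span. If a further step of this class is in question, the class's rule gives that step's barrier in the conductor-like model of acetonitrile as the one in the gas phase plus 6.3 kcal/mol; the margin on that is 1.8 kcal/mol, the span's greatest distance from the median; the margin speaks of the shift alone and leaves open whether the continuum model is right. Carried out on this step, the rule gives 17.4 kcal/mol plus 6.3 kcal/mol, that is 23.7 kcal/mol, while the conductor-like model of acetonitrile gives 22.6 kcal/mol, so that 1.1 kcal/mol lies between the two, inside the margin; with nothing added the gap would be 5.2 kcal/mol.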